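The bonds to be made and broken in `C[C:1]1=[C:7](O)[NH:3][CH2:8][CH2:4]O1>>C[C@:1]1(/[C:7](O)=[NH+:3]\[CH2-:8])O[CH2:4]1` are C4-C1 and C4-C8; how far does the barrier of this step shift between two kinds of calculation, and what is to be allowed for on a next step of its class?

The bonds that change in this step: a carbon-carbon bond forms, a carbon-carbon bond breaks, a carbon-nitrogen single bond becomes a double bond and a carbon-carbon double bond becomes a single bond; the members of its class, steps that start from one molecule, drawn from a public data set and recomputed here, share this pattern. Membership goes by the changing bonds and by which of them share an atom, not by what else the molecule bears; the largest member has 9 non-hydrogen atoms.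

The reactant is one six-membered ring built from C1, C7, N3, C8, C4 and an oxygen atom, and it bears no formal charge. C1 and C7 share the ring's double bond. C1 carries a methyl group and the ring oxygen, while C7 carries a hydroxyl group and N3. N3 bears one hydrogen and is joined to the methylene carbon C8, which is bonded to the methylene carbon C4, the ring partner of the oxygen atom.

In the step, C4-C8 breaks and C4-C1 forms, and C7-C1 drops to a single bond. New in the product is a three-membered ring of C1, C4 and the oxygen atom. C1 is now a stereocentre bearing the methyl group and an open chain that starts at C7. In that chain C7 has a drawn double bond to N3, N3 bears a formal positive charge, and C8, a methylene end, bears a formal negative charge.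

Both barriers are electronic energies in the gas phase, counted from the minimum at the reactant end of the path, on geometries from B3LYP-D3(BJ)/def2-SVP. The barrier of this step: 89.3 kcal/mol at M06-2X/def2-TZVP; 90.8 kcal/mol at ωB97M-V/def2-TZVP; the move, +1.5 kcal/mol. For that change the class's median is +0.4 kcal/mol over 38 steps computed alike; eight of ten lie between -1.2 kcal/mol and +1.5 kcal/mol; this step lies at the upper edge of that span. The class's median move is small, +0.4 kcal/mol, so it is the allowance that counts; take the barrier at M06-2X/def2-TZVP of a next step computed alike and add the median of its class; the barrier at ωB97M-V/def2-TZVP should lie within 1.6 kcal/mol of that: of the steps counted, eight of ten or more bear that out. This step's own barriers, 89.3 kcal/mol at M06-2X/def2-TZVP and 90.8 kcal/mol at ωB97M-V/def2-TZVP, differ by 1.5 kcal/mol; the sum with the median, 89.7 kcal/mol, is 1.1 kcal/mol off, within the allowance. The 38 steps counted include this step.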